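Which bonds have to be made and broken to get from the left side to the right side of `FC(F)(F)Oc1cn[c:8]([N:2]=[N+:4]=[N-:7])[n:9]c1>>FC(F)(F)Oc1cn[c:8]2[n:2][n:4][n:7][n:9]2c1`?

The step drawn here, read from left to right, is an azide-tetrazole ring closure.

Let us go through it slowly. One new bond has to be made: N9-N7 forms. No bond has to be broken as drawn. C8-N2 gains double-bond character.

Now look at what carries these atoms. The reactant is built on a six-membered ring with two ring nitrogens, N9 and an unlabelled one, and C8 stands between them. C8 bears the azide chain: N2 is joined to C8, N4 stands in the middle with a formal positive charge, and N7 is the open end with a formal negative charge. The ring carbon opposite C8 bears a trifluoromethoxy group through its oxygen. N9 starts with two neighbours, C8 and a ring carbon bearing hydrogen, and N7 starts with one, N4.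

In the product, N9 has a third neighbour, N7. C8, N2, N4, N7 and N9 make up a five-membered ring, fused to the six-membered ring through C8 and N9, and the drawing carries no formal charges.

Each barrier stands above the reactant at its lowest located minimum; no structure was relaxed in a solvent model: each such model acts on the gas-phase geometries as they are; barriers are told in electronic energy, at B3LYP-D3(BJ)/def2-SVP.

The barrier of this step is 25.9 kcal/mol in the gas phase, 23.9 kcal/mol in a conductor-like polarizable continuum model of acetonitrile: the change of medium shifts the barrier by -2.0 kcal/mol.

Across the 414 steps counted in this class, the shift of the barrier has -1.2 kcal/mol as its median and -1.8 kcal/mol to -0.5 kcal/mol as the span of eight in ten; this step, itself counted, lies below that span.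

Turning to a further step of this class, take 1.2 kcal/mol off its barrier in the gas phase to estimate the one in the conductor-like model of acetonitrile; that estimate has a margin of 0.7 kcal/mol, the farthest that the span runs from its median; the margin takes up the spread of the shift: how near a continuum model comes to a real solvent is another matter; more than half of the median shift is margin here (0.7 kcal/mol of 1.2 kcal/mol): the direction carries to a further step, the size much less so.

Worked through for this step, 25.9 kcal/mol less 1.2 kcal/mol equals 24.7 kcal/mol; the barrier computed in the conductor-like model of acetonitrile is 23.9 kcal/mol; the gap, 0.8 kcal/mol, lies outside the margin; with nothing taken off the gap would be 2.0 kcal/mol.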